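Which bonds change in the step `C=C/[CH:2]=[N+:1](/C)[O-:4].FC(F)(F)[C:9]#[CH:8]>>C=C[C@H:2]1[N:1](C)[O:4][CH:8]=[C:9]1C(F)(F)F`, and what barrier does the calculation give for it? As drawn, from left to right, this step is a 1,3-dipolar cycloaddition of a nitrone to an alkyne. Two bonds have to be made, C2-C9 and O4-C8. C2-N1 drops to a single bond, and C9-C8, drawn as a triple bond in the alkyne, becomes a double bond. Between N1 and O4 the drawing has a single line on both sides. Every atom of the two molecules stays in the product.

In the nitrone, C2 is joined to N1 by the double bond, and C2 also bears one hydrogen and a vinyl group. The two carbons of that vinyl group stand outside the reacting atoms, and their double bond is drawn unchanged on both sides. N1 bears a methyl group as well as O4, and the drawing puts a formal positive charge on N1 and a formal negative charge on O4. The alkyne has three carbons: C9 bears the trifluoromethyl group and C8 bears one hydrogen. The two ends of the alkyne are therefore distinct. The carbon with the trifluoromethyl group, C9, bonds to C2, and the carbon with the hydrogen, C8, bonds to O4. At the saddle point, the reacting atoms C2, N1, O4, C8 and C9 form a ring of five atoms.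

The product holds a new ring of five atoms, closed by C2-C9 and O4-C8. Its one stereocentre is C2, which now bears C9 in addition to its hydrogen, its vinyl group and N1. The double bond of the new ring joins C8 and C9, and the drawn product carries no formal charges.

The geometries come from B3LYP-D3(BJ)/def2-SVP; the barriers, electronic energies in the gas phase, count from the separated molecules. Between B3LYP/def2-SVP and B3LYP-D3(BJ)/def2-SVP this step's barrier moves by -7.4 kcal/mol: from 12.0 kcal/mol to 4.6 kcal/mol. Of its class 194 steps are computed alike: for them that move has a median of -7.7 kcal/mol, and eight of ten lie between -9.1 kcal/mol and -6.1 kcal/mol: this step lies inside that span. What to allow for on a next step of this class computed alike: 1.6 kcal/mol around the barrier at B3LYP/def2-SVP with the class's median added, as in eight of ten or more of these steps. For this step the sum is 4.3 kcal/mol and the barrier at B3LYP-D3(BJ)/def2-SVP 4.6 kcal/mol: 0.3 kcal/mol apart, within the allowance.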